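`C[C:5](C)([S@@+:8]([CH2-:6])[c:7]1ccccc1Cl)[CH3:3]>>Clc1cccc[c:7]1[S:8][CH3:6].C[C:5](C)=[CH2:3]`

`C[C:5](C)([S@@+:8](c1ccc(C#N)cc1)[CH2-:6])[CH3:3]>>N#Cc1ccc([S:8][CH3:6])cc1.C[C:5](C)=[CH2:3]`

Taken from left to right as drawn, each of the two reactions is an alpha',beta elimination of a free sulfonium ylide over five centres, the ylide carbon taking the beta hydrogen, giving an alkene and a sulfide.

Single change between the two: the aryl group on S8, a 2-chlorophenyl ring in the 2-chlorophenyl member and a 4-cyanophenyl ring in the 4-cyanophenyl member. Left-hand side, for both: one molecule, the ylide. S8 carries a formal positive charge and is bonded to the ring through C7, to the negatively charged methylene carbon C6, and to C5 of a tert-butyl group. One methyl carbon of that group, C3, holds H3. Right-hand side, for both: two neutral molecules, an aryl methyl sulfide and the alkene. New on the right: H3-C6 forms, and C6 is now a methyl carbon on S8. Gone from the left: H3-C3 breaks, and C5-S8 breaks. C3-C5 rises to a double bond, and the alkene holds both of these carbons. Now the changed group. On each side of each reaction it sits on S8, an atom whose bonds change, with C7 as its point of attachment. The chlorine stands on the ring carbon next to C7, the cyano group on the ring carbon opposite C7: both further off from S8.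

Reactants and products keep their gas-phase structures, and the solvent model is applied to these in a single-point calculation; lower means more negative or less positive, and a lower member is named only where the two differ by more than 1.0 kcal/mol; the four reaction energies are electronic energies, computed at B3LYP-D3(BJ)/def2-SVP; a reaction energy is, for both members, the difference between the separate, relaxed molecules of the two sides, left-hand side subtracted from right-hand side.

The reaction energies in the gas phase are -32.7 kcal/mol (the 2-chlorophenyl member) and -34.2 kcal/mol (the 4-cyanophenyl member): the 4-cyanophenyl member is lower in reaction energy by 1.5 kcal/mol.

In a conductor-like polarizable continuum model of toluene the 2-chlorophenyl member shows a reaction energy of -33.1 kcal/mol, the 4-cyanophenyl member one of -34.7 kcal/mol, so that the 4-cyanophenyl member lies 1.6 kcal/mol lower.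

The difference, the 4-cyanophenyl member's reaction energy less the 2-chlorophenyl member's, is itself a reaction energy: that of a formal exchange, the 4-cyanophenyl member's reaction run forwards and the 2-chlorophenyl member's run backwards.

From the gas phase to the conductor-like model of toluene, -0.4 kcal/mol is the shift of the 2-chlorophenyl member's reaction energy and -0.5 kcal/mol that of the 4-cyanophenyl member's; the difference was -1.5 kcal/mol and becomes -1.6 kcal/mol: a change of 0.1 kcal/mol.

For this class the count runs over 45 pairs, which draw on 38 reactions: by size, reaction energies shift by 0.5 kcal/mol in the median and differences change by 0.2 kcal/mol; eight in ten differences change by no more than 0.5 kcal/mol; 33 pairs can be ranked in the gas phase, and in the conductor-like model of toluene the ranking is unchanged in 32, reversed in none and lost, as too close, in 1; this pair is one of the pairs counted for the class.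

If a pair is a new one of this class, no correction is applied: the difference in the gas phase is taken over in the conductor-like model of toluene, and eight times out of ten that misses by 0.5 kcal/mol or less; in 32 of the 33 ranked pairs the lower member stays the same; one reaction energy alone shifts by 0.5 kcal/mol in the median, at least double the 0.2 kcal/mol of a difference; what is measured is the change of medium, not the error of the continuum model.

The rule, applied to this pair, misses by 0.1 kcal/mol, within the 0.5 kcal/mol allowed; in the gas phase as in the conductor-like model of toluene, the lower reaction energy belongs to the 4-cyanophenyl member.

How often such an estimate holds was counted on some computed cases of the class; for further cases it may hold less often.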